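`CC[C@@:6]1(c2ncco2)[CH2:3][C:9](=O)[O:7]1`

C3-C9 and C6-O7 are the two bonds that have to break in `CC[C@@:6]1(c2ncco2)[CH2:3][C:9](=O)[O:7]1>>CC[C:6](c1ncco1)=[CH2:3].O=[C:9]=[O:7]`. The step drawn here, read from left to right, is a loss of carbon dioxide from a beta-lactone ([2+2] cycloreversion to an alkene).

What is the reactant? It is one neutral molecule built on a four-membered ring of three carbons and one oxygen. Round that ring run C6, C3, C9 and O7, with O7 closing back onto C6.

What sits on these atoms? C3 carries two hydrogens. C9 carries a carbonyl oxygen outside the ring. O7 has its two ring bonds and nothing beyond them. C6 carries an ethyl group and an oxazole ring, joined through the ring carbon that lies between that ring's nitrogen and oxygen, and the drawing marks C6 as a stereocentre.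

What stands on the product side? Two neutral molecules stand there. One is carbon dioxide, which holds C9, O7 and the carbonyl oxygen. The other is an alkene with C3 as its methylene end and C6 as its substituted end.

Which bonds are new? The two broken bonds lie opposite each other in the ring, and no two atoms that were apart in the reactant end up bonded. C3-C6 rises to a double bond, and O7-C9 rises to a double bond.

The energies are electronic, in the gas phase; a reaction energy is the difference between the separate, relaxed molecules of the two sides; one set of geometries, optimised at B3LYP-D3(BJ)/def2-SVP, serves both levels. At B3LYP-D3(BJ)/def2-SVP this step's reaction energy is -12.2 kcal/mol; at ωB97M-V/def2-TZVP it is -9.9 kcal/mol: a shift of +2.3 kcal/mol. Among the 172 steps counted for this class, the median shift is +1.2 kcal/mol, with eight of ten between +0.3 kcal/mol and +1.7 kcal/mol; this step is among those counted and lies over that span. Given a further step of the class, the reaction energy at ωB97M-V/def2-TZVP is estimated as the one at B3LYP-D3(BJ)/def2-SVP plus 1.2 kcal/mol, allowing 0.9 kcal/mol (how far that span reaches from its median); such a margin covers the move from one level to the other and says nothing of the error left at the second. On this step: -12.2 kcal/mol plus 1.2 kcal/mol gives -11.0 kcal/mol, where ωB97M-V/def2-TZVP gives -9.9 kcal/mol; the two values lie 1.1 kcal/mol apart, outside the margin.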